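At the reactant end of the path no bond has yet started to change, and the molecule is `CO[C:5]1=[CH:2][C:6](=O)[C@@H:4]1OC(C)=O`. The other end of the path is `CO/[C:5]([CH:2]=[C:6]=O)=[CH:4]/OC(C)=O`. As drawn, from left to right, this step is an electrocyclic ring opening of a cyclobutenone to a vinylketene.

What does the reactant hold? It holds one ring of four carbon atoms, and that ring contains a carbonyl carbon and a carbon-carbon double bond. Going round by labels, C5 is joined to C2 by the double bond, C2 is joined to C6, C6 to C4, and C4 back to C5. C6 is the carbonyl carbon.

Which groups sit on these atoms? C5 bears a methoxy group, attached through its oxygen. C4 bears an acetate group, also attached through oxygen, and one hydrogen, and it is drawn as a stereocentre. C2 bears one hydrogen. C6 bears the carbonyl oxygen and no hydrogen. The methoxy group and the acetate group therefore stand on neighbouring ring atoms, C5 and C4, and the carbonyl carbon C6 is bonded to both C2 and C4.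

Which bond breaks? C6-C4 breaks. This is the ring bond between the carbonyl carbon and the carbon that bears the acetate group. No new bond forms between any two atoms in this step, so the ring opens and nothing closes in its place.

What happens to the remaining bonds among the labelled atoms? C6-C2 rises to a double bond. C5-C4 rises to a double bond. C2-C5 drops to a single bond.

What does the product hold? It is an open chain with no ring. Read along the chain, it runs from the carbonyl oxygen through C6, C2 and C5 to C4. C6 now stands between two double bonds, one to oxygen and one to C2. C2 still bears its hydrogen. C5 still bears the methoxy group, and C4 still bears the acetate group and its hydrogen, with the two carbons joined by a double bond. C4 is no longer a stereocentre as drawn. The methoxy group and the acetate group are the same on both sides of the reaction.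

At B3LYP-D3(BJ)/def2-SVP in the gas phase: electronic energies, counted from the minimum at the reactant end of the path; a bond's progress is the share made of its change in Wiberg bond order between the path's two ends. 31.1 kcal/mol is the barrier, -0.2 kcal/mol the reaction energy. At the saddle point C6-C4 measures 2.15 Å (bond order 0.38).

The 632 steps of its class, computed alike, have a median of 59% for how far the breaking bond has come at the saddle point, and eight of ten lie between 56% and 63%; here it is 61%: this step lies inside that span. Halved at the median of their reaction energies, -1.5 kcal/mol, these steps show a median of 58% at the saddle points of the half with the lower reaction energies and of 60% in the other half: in this class the bonds have come less far at the saddle points of the steps with the lower reaction energies; this step is of the half with the higher reaction energies. Three classes, computed alike and ordered by their median reaction energies, each with that median and, behind it, the median of how far the bonds have come at its saddle points: an addition of a singlet carbene to an alkyne (a cyclopropene forms), 45 steps: -66.8 kcal/mol, 26%; a 1,3-dipolar cycloaddition of an azimine to an alkene, 45 steps: -26.9 kcal/mol, 39%; this step's class, 632 steps: -1.5 kcal/mol, 59%. Within 4 points of the median of this step's class: there lie eight of ten or more of its steps, and so much a next step of the class has to allow for; less far the lower that next step's reaction energy. With the geometries unchanged, a better level, ωB97M-V/def2-TZVP, gives this step a reaction energy of +3.3 kcal/mol. In electronic energy the step is therefore uphill, not downhill. At ωB97M-V/def2-TZVP the median reaction energy for this step's class would be about 0 kcal/mol in place of -1.5 kcal/mol.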